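On the reacting atoms of `CO[C:7]([O:3][CH2:9][C:5](c1ccc(Cl)cc1)=[CH2:6])=[S:8]>>CO[C:7](=[O:3])[S:8][CH2:6][C:5](c1ccc(Cl)cc1)=[CH2:9]`, a methoxy group sits on C7 and a para-chlorophenyl group sits on C5. The step drawn here, read from left to right, is a concerted [3,3] rearrangement of an O-allylic thiono compound to the S-allylic thiolo compound. The reactant `[CH2:6]=[C:5]([CH2:9][O:3][C:7](=[S:8])OC)c1ccc(Cl)cc1` has C7 as a thiocarbonyl carbon, with a double bond to S8 and single bonds to O3 and to the methoxy oxygen. O3 links C7 to the methylene carbon C9, which is bonded to C5. C5 is the inner carbon of an alkene, and its double bond runs to the terminal methylene carbon C6, which bears two hydrogens and no other group. The atoms O3, C7 and S8 make up one three-atom unit, the atoms C9, C5 and C6 make up the other, and O3-C9 is the one bond that joins them. In the step, O3-C9 breaks and S8-C6 forms. At the saddle point the reacting atoms form a ring of six atoms, which lie roughly as in the chair form of cyclohexane. The product `[CH2:9]=[C:5]([CH2:6][S:8][C:7](=[O:3])OC)c1ccc(Cl)cc1` carries a carbonyl at C7, where C7-O3 rises to a double bond and S8-C7 drops to a single bond; S8 now links C7 to the methylene carbon C6. Its alkene lies at the other end of the carbon chain, where C9-C5 rises to a double bond and C5-C6 drops to a single bond. Counted from the reactant at its lowest located minimum: electronic energies, gas phase, geometries from B3LYP-D3(BJ)/def2-SVP throughout. From B3LYP-D3(BJ)/def2-SVP to B3LYP-D3(BJ)/def2-TZVP this step's barrier goes from 26.6 kcal/mol to 25.1 kcal/mol: by -1.5 kcal/mol. Among the 201 steps of its class computed alike the median move is -1.4 kcal/mol; between -2.1 kcal/mol and -0.8 kcal/mol lie eight of ten: this step lies inside that span. Take the barrier at B3LYP-D3(BJ)/def2-SVP of a next step computed alike and add the median of its class; the barrier at B3LYP-D3(BJ)/def2-TZVP should lie within 0.7 kcal/mol of that: in the class itself that held for eight of ten or more of the steps. With nothing added this step's barriers at B3LYP-D3(BJ)/def2-SVP and at B3LYP-D3(BJ)/def2-TZVP lie 1.5 kcal/mol apart; adding the median gives 25.2 kcal/mol and leaves 0.1 kcal/mol: within the allowance. This step is itself among the 201 steps counted.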